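`C[C:6]#[N+:5][C-:2](C)[C:7](C)=[O:8]>>C[c:6]1[n:5][c:2](C)[c:7](C)[o:8]1`

`C[C:6]#[N+:5][C-:2](C(F)(F)F)[C:7](C)=[O:8]>>C[c:6]1[n:5][c:2](C(F)(F)F)[c:7](C)[o:8]1`

Each of the two reactions drawn here, read from left to right, is a ring closure of a C-acyl nitrile ylide to an oxazole.

The single change between the two: the group on C2 is a methyl in the methyl member and a trifluoromethyl in the trifluoromethyl member; every other atom is drawn alike. Each reactant is an open chain of C6, N5, C2, C7 and O8, with a methyl on C6 and a methyl on C7. C6 is the nitrile carbon, triple-bonded to N5, and N5 carries the formal plus charge. C2 carries the formal minus charge and bears the acyl group, with C7 as its carbonyl carbon and O8 as its oxygen. In both members the chain ends meet: C6-O8 forms, the one new bond, and nothing breaks. C7-O8 drops to a single bond. C2-C7 rises to a double bond. C6-N5 is drawn triple in the reactant and double in the ring. C2 is neither end of the new bond: it is joined to N5 and C7, the neighbours of C6 and O8. The changed group therefore stands one atom along from those neighbours, on an end of C2-C7. Each product is a neutral five-membered ring, an oxazole. The methyl member's ring carries three methyl groups; the trifluoromethyl member's carries two methyl groups and the trifluoromethyl group.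

At 1.0 kcal/mol or less a gap counts as too close to call; the barriers are given in electronic energy, in the gas phase; either member's barrier starts from the reactant at its lowest located minimum; both levels use one set of geometries, optimised at B3LYP-D3(BJ)/def2-SVP.

At B3LYP-D3(BJ)/def2-SVP the calculation gives 2.1 kcal/mol for the methyl member and 1.2 kcal/mol for the trifluoromethyl member; with 0.9 kcal/mol between the two, the barriers are too close to call.

The methyl member's barrier stands at 2.4 kcal/mol and the trifluoromethyl member's at 1.0 kcal/mol at B3LYP-D3(BJ)/def2-TZVP; the gap is 1.4 kcal/mol, and the lower barrier is the trifluoromethyl member's.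

With the change of level the methyl member's barrier moves by +0.3 kcal/mol and the trifluoromethyl member's by -0.2 kcal/mol; taken as the trifluoromethyl member's barrier less the methyl member's, the gap is -0.9 kcal/mol at B3LYP-D3(BJ)/def2-SVP and -1.4 kcal/mol at B3LYP-D3(BJ)/def2-TZVP, a move of 0.5 kcal/mol.

Across 39 counted pairs of 40 reactions in this class, the median size of a barrier's move is 0.3 kcal/mol, that of a gap's move 0.2 kcal/mol; 0.5 kcal/mol or less is the move of eight gaps in ten; among the 22 pairs with a called gap at B3LYP-D3(BJ)/def2-SVP the order is the same at B3LYP-D3(BJ)/def2-TZVP for 21, the other way round for none and too close to call for 1; this pair is among those counted.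

As for a further pair of this class, the gap at B3LYP-D3(BJ)/def2-TZVP is usually found within 0.5 kcal/mol of the gap at B3LYP-D3(BJ)/def2-SVP; against a gap's 0.2 kcal/mol, a barrier's own median move is 0.3 kcal/mol: more, but not twice as much; none of these numbers says how accurate either level is.

For this pair the gap's move is 0.5 kcal/mol: within the 0.5 kcal/mol that covers eight cases of ten; the order of the two is too close to call at B3LYP-D3(BJ)/def2-SVP and called at B3LYP-D3(BJ)/def2-TZVP, with the trifluoromethyl member the lower.

How often such an estimate holds was counted on some computed cases of the class; for further cases it may hold less often.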